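`CC(=O)[C:9]#[N+:7][O-:1].C1CC[C:3](=[S:8])C1`

The ring of five atoms in which the bonds change is built from C9, N7 and O1 of the one partner and from C3 and S8 of the other: `CC(=O)[C:9]#[N+:7][O-:1].C1CC[C:3](=[S:8])C1>>CC(=O)[C:9]1=[N:7][O:1][C:3]2(CCCC2)[S:8]1`. As drawn, from left to right, this step is a 1,3-dipolar cycloaddition of a nitrile oxide to a thiocarbonyl group. Two bonds form, C9-S8 and O1-C3, and they close the ring. S8-C3 drops to a single bond. C9-N7, drawn triple in the reactant, is drawn double in the product. The acetyl group stays on C9, and C3 becomes the spiro centre of the product.

How high is the barrier on the way to this ring? Which kind of energy does that height refer to, and from which starting point is it counted? A convention comes in here: barriers are counted from the separated molecules; unless something else is named they are given in electronic energy, in the gas phase, at ωB97M-V/def2-TZVP//B3LYP-D3(BJ)/def2-SVP. The saddle point presents a barrier in electronic energy above the separated molecules at ωB97M-V/def2-TZVP//B3LYP-D3(BJ)/def2-SVP in the gas phase that comes to 3.7 kcal/mol.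

Zero-point energy is the next term, and the calculation arrives at a barrier in electronic energy with zero-point energy above the separated molecules at ωB97M-V/def2-TZVP//B3LYP-D3(BJ)/def2-SVP in the gas phase that comes to 4.4 kcal/mol. Enthalpy comes after it, with a barrier in enthalpy above the separated molecules at ωB97M-V/def2-TZVP//B3LYP-D3(BJ)/def2-SVP in the gas phase that comes to 4.0 kcal/mol. The free energy of activation is the difference in Gibbs free energy between the saddle point and the chosen starting state, the quantity that enters a rate through transition state theory. Computed with the harmonic treatment, the saddle point has a barrier in free energy (harmonic, 1 atm) above the separated molecules at ωB97M-V/def2-TZVP//B3LYP-D3(BJ)/def2-SVP in the gas phase that comes to 16.6 kcal/mol. For the low modes there is a second treatment, which yields a barrier in free energy (low modes after Grimme, 1 atm) above the separated molecules at ωB97M-V/def2-TZVP//B3LYP-D3(BJ)/def2-SVP in the gas phase that comes to 17.4 kcal/mol. The standard state is the last setting to vary. The harmonic treatment then yields a barrier in free energy (harmonic, 1 M) above the separated molecules at ωB97M-V/def2-TZVP//B3LYP-D3(BJ)/def2-SVP in the gas phase that comes to 14.7 kcal/mol. The same change of standard state, applied to the low-mode treatment, yields a barrier in free energy (low modes after Grimme, 1 M) above the separated molecules at ωB97M-V/def2-TZVP//B3LYP-D3(BJ)/def2-SVP in the gas phase that comes to 15.5 kcal/mol.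

From where does the count start? Two partners offer two zeros, the separated molecules and the complex that they form. The complex serves as the zero in a barrier in electronic energy above the complex of the two partners at ωB97M-V/def2-TZVP//B3LYP-D3(BJ)/def2-SVP in the gas phase that comes to 10.6 kcal/mol. In free energy, with the low-mode treatment, that zero carries a barrier in free energy (low modes after Grimme, 1 M) above the complex of the two partners at ωB97M-V/def2-TZVP//B3LYP-D3(BJ)/def2-SVP in the gas phase that comes to 11.8 kcal/mol. Counted from the complex of the two partners the barrier in electronic energy at B3LYP-D3(BJ)/def2-SVP in the gas phase is 9.3 kcal/mol higher than counted from the separated molecules. Keep basis-set superposition in mind: with a double-zeta basis, partners that sit close use each other's basis functions, so the complex and the saddle point both come out a few kcal/mol too low relative to the separated molecules.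

The path ends with a reaction energy of -28.0 kcal/mol in electronic energy between the minima at the two ends of the path at B3LYP-D3(BJ)/def2-SVP in the gas phase. The step has a reaction energy of -37.6 kcal/mol in electronic energy between the minima at the two ends of the path at ωB97M-V/def2-TZVP//B3LYP-D3(BJ)/def2-SVP in the gas phase.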